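`CCC(=O)[N-:2][N+:4](C)=[CH2:1].C[C:7]#[CH:6]>>CCC(=O)[N:2]1[N:4](C)[CH2:1][CH:6]=[C:7]1C`

`CCC(=O)[N-:2][N+:4](C)=[CH2:1].FC(F)(F)[C:7]#[CH:6]>>CCC(=O)[N:2]1[N:4](C)[CH2:1][CH:6]=[C:7]1C(F)(F)F`

Read from left to right, both reactions drawn here are of one class: each is a 1,3-dipolar cycloaddition of an azomethine imine to an alkyne.

The single change between the two structures is the group on C7 of the alkyne: a methyl group in the methyl member, a trifluoromethyl group in the trifluoromethyl member. In each alkyne, C6 carries a hydrogen and is joined to C7 by the triple bond. The other partner is one and the same azomethine imine in both members. Its chain runs from the methylene carbon C1, through a double bond, to N4, which bears a methyl group and the formal positive charge, and on to N2, which bears a propanoyl group and the formal negative charge. Two new bonds are drawn in each reaction: C1-C6 forms between the methylene end and the alkyne carbon bearing hydrogen, and N2-C7 forms between the acylated nitrogen and the alkyne carbon bearing the varied group. No bond is drawn as breaking. C1-N4 drops to a single bond, and C6-C7, triple in the alkyne, is a double bond in the product. The varied group thus stands directly on a reacting atom, one that gains a bond. Each product is a neutral five-membered ring of N2, N4, C1, C6 and C7, with the two nitrogens adjacent.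

Either member's barrier starts from the separated molecules; the numbers compared are electronic energies at B3LYP-D3(BJ)/def2-SVP; two barriers that lie 1.0 kcal/mol or less apart count as too close to call; each structure is the one optimised in the gas phase, with the solvent model added by a single-point calculation. The methyl member comes to a barrier of 8.6 kcal/mol in the gas phase, the trifluoromethyl member to one of 4.0 kcal/mol: the two lie 4.6 kcal/mol apart, and the trifluoromethyl member has the lower barrier. For the methyl member the barrier in a conductor-like polarizable continuum model of acetonitrile is 10.7 kcal/mol, for the trifluoromethyl member it is 5.5 kcal/mol; between the two lies a gap of 5.2 kcal/mol, the trifluoromethyl member being the lower. Set against the gas phase, the conductor-like model of acetonitrile moves the methyl member's barrier by +2.1 kcal/mol and the trifluoromethyl member's by +1.5 kcal/mol; the trifluoromethyl member's barrier less the methyl member's makes a gap of -4.6 kcal/mol before the change and of -5.2 kcal/mol after, a move of 0.6 kcal/mol. Over 150 counted pairs, made of 171 reactions of this class, by size, the median move is 3.3 kcal/mol for a barrier and 0.6 kcal/mol for a gap, and eight gaps of ten move by 1.2 kcal/mol or less; taken over the 104 pairs whose gap is called in the gas phase: the same order in the conductor-like model of acetonitrile in 83, the other order in none, too close to call in 21; this pair is among those counted. Should a further pair of this class come up, the gap in the conductor-like model of acetonitrile is usually found within 1.2 kcal/mol of the gap in the gas phase; a barrier by itself moves by 3.3 kcal/mol in the median, at least twice as far as a gap (0.6 kcal/mol); these numbers are on the change of medium alone, not on how true the continuum model is. The gap of this pair moves by 0.6 kcal/mol, which lies within the 1.2 kcal/mol that covers eight cases of ten; the pair's order holds: the trifluoromethyl member has the lower barrier in the gas phase and in the conductor-like model of acetonitrile.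

How often such an estimate holds was counted on some computed cases of the class; for further cases it may hold less often.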